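Two bonds have to be made in `Fc1ccc([N:8]=[N+:4]=[N-:6])cc1.N#C[C:7](C#N)=[CH2:9]>>N#C[C:7]1(C#N)[N:8](c2ccc(F)cc2)[N:4]=[N:6][CH2:9]1`, N8-C7 and N6-C9, while N8-N4 and C7-C9, both drawn double, each drop to a single bond. One molecule is para-fluorophenyl azide: a benzene ring with fluorine on one carbon and, on the carbon opposite, a chain of three nitrogens. N8 is the nitrogen bonded to the ring, N4 is the middle nitrogen with a formal positive charge, and N6 is the terminal nitrogen with a formal negative charge. The other molecule is an alkene of two carbons. C7 carries two cyano groups, and C9 is a methylene end with two hydrogens. Each end of the nitrogen chain meets one carbon of this alkene, with the aryl-bearing nitrogen facing the carbon with the cyano groups. What is new in the product is a ring of five atoms, closed through C7, N8, N4, N6 and C9. In that ring C7 is a saturated carbon bearing both cyano groups, N8 bears the aryl group and has three single bonds, C9 is a ring methylene, and N4 and N6 are joined by a double bond, with no formal charge left on either.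
This reaction's class has a card (a summary in numbers, counted over reactions of one class), which rests on 31 reactions of our own computing; each is, as drawn, a 1,3-dipolar cycloaddition of an azide to an alkene; without exception they pair an azide with 1,1-dicyanoethene or a 1,1-disubstituted alkene; where a reaction has more than one path, the card counts the one that bonds the substituted carbon of the alkene to the substituted nitrogen of the azide. The level is ωB97M-V/def2-TZVP//B3LYP-D3(BJ)/def2-SVP in the gas phase, the energies are electronic, and a barrier counts from the separated molecules. The barriers on the card centre on a median of 17.8 kcal/mol and, for eight of ten, stay between 16.0 kcal/mol and 20.4 kcal/mol. Estimating each member by the median of all the others gives a mean absolute error of 1.3 kcal/mol, and 77% of the members come out within two kcal/mol. The estimate for this reaction is 17.8 kcal/mol: the median of the members beside it. This reaction's barrier from the calculation itself is 17.3 kcal/mol. This reaction's barrier falls inside the span of eight of ten of the card's barriers. By 0.5 kcal/mol the estimate is too high: a miss smaller than the card's mean error, 1.3 kcal/mol. At the saddle point, the card has N8-C7 between 2.17 Å and 2.32 Å in eight of ten reactions and estimates 2.20 Å; calculated: 2.34 Å; the card has N6-C9 between 1.88 Å and 2.10 Å in eight of ten reactions and estimates 2.02 Å; calculated: 1.88 Å. N8-C7 is the longer of the two forming bonds in the card's estimate and in the calculation alike.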